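`C[CH:1]=[C:8]=O.CC(C)[CH:7]=[C:9]=O`

A methyl group and one hydrogen sit on C1, and the neighbouring C8 carries nothing beyond its oxygen. An isopropyl group and one hydrogen sit on C7, and the neighbouring C9 likewise carries nothing beyond its oxygen. The reaction as drawn is `C[CH:1]=[C:8]=O.CC(C)[CH:7]=[C:9]=O>>CC(C)[C@@H:7]1[C:8](=O)[C@@H:1](C)[C:9]1=O`. The step drawn here, read from left to right, is a [2+2] cycloaddition of two ketenes to a cyclobutane-1,3-dione.

What is each molecule? The one written on the left, `C[CH:1]=[C:8]=O`, is methylketene: C1 is double-bonded to C8, and C8 is double-bonded to oxygen. The other, `CC(C)[CH:7]=[C:9]=O`, is isopropylketene: C7 is double-bonded to C9, and C9 is double-bonded to oxygen. Each molecule therefore has one carbon with a substituent and one carbon with two double bonds.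

Which atoms become joined? Two bonds form, and each links the substituted carbon of one ketene to the oxygen-bearing carbon of the other. C1-C9 forms between the methyl-bearing carbon and the carbonyl carbon of isopropylketene. C8-C7 forms between the carbonyl carbon of methylketene and the isopropyl-bearing carbon.

What becomes of the double bonds already present? C1-C8 drops to a single bond, and C7-C9 drops to a single bond. The two bonds to oxygen are drawn double on both sides of the arrow. No bond breaks, and no atom leaves.

What is new in the product? It is `CC(C)[C@H:7]1[C:9](=O)[C@H:1](C)[C:8]1=O`, with a four-membered carbon ring that runs C1, C8, C7, C9. C1 now bears its methyl group, its hydrogen and two ring bonds, and C7 bears its isopropyl group, its hydrogen and two ring bonds. C8 and C9 are ketone carbons of the ring, and they alternate with C1 and C7. The drawing gives a defined configuration at C1 and at C7.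

In this class two molecules meet at the saddle point; level, geometries and harmonic frequencies: B3LYP-D3(BJ)/def2-SVP, gas phase; both barriers count from the separated molecules. Vibrations keep half a quantum each even at absolute zero: the zero-point energy; its change on the way to the saddle point goes into the barrier. A correction of +1.5 kcal/mol leads from 14.6 kcal/mol in electronic energy to 16.1 kcal/mol with zero-point energy. 99 reactions of the class are counted: their median correction is +1.2 kcal/mol, and four of five run from +0.7 kcal/mol to +1.7 kcal/mol. A margin of 0.5 kcal/mol around the electronic barrier plus 1.2 kcal/mol took in at least four in five of these reactions: keep it for a further reaction. For this reaction the sum is 15.8 kcal/mol, the computed barrier 16.1 kcal/mol: a gap of 0.3 kcal/mol, inside the margin.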